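Trace the step below from the reactant end of its path towards the product end, and state how high the barrier stands and where the transition state lies.

The step as drawn is `[N-:6]=[N+:8]=[O:2].C[Si](C)(C)C[C:3]#[CH:4]>>C[Si](C)(C)C[c:3]1[o:2][n:8][n:6][cH:4]1`.

The answer begins at the reactant end, with the two molecules `[N-:6]=[N+:8]=[O:2]` and `C[Si](C)(C)C[C:3]#[CH:4]` and no new bond between them. In nitrous oxide, N8 stands in the middle of the chain, bonded to both N6 and O2; it carries the formal positive charge, and N6 carries the formal negative charge. In the alkyne, C3 and C4 share the triple bond. C4 bears the terminal hydrogen, and C3 bears the methylene group that leads to the silicon atom with its three methyl groups.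

The step drawn here, read from left to right, is a 1,3-dipolar cycloaddition of nitrous oxide to an alkyne.

The product is `C[Si](C)(C)C[c:3]1[o:2][n:8][n:6][cH:4]1`, with a five-membered ring made of O2, N8, N6, C4 and C3. The methylene group stays on C3 and the hydrogen stays on C4. Comparing the two sides of the drawing, two new bonds must form: O2-C3 and N6-C4. Each carbon of the triple bond therefore gains one new ring neighbour, C3 taking O2 and C4 taking N6. The bonds O2-N8, N8-N6 and C3-C4 all remain in the ring, and every atom of the two molecules reappears in the product.

The level is B3LYP-D3(BJ)/def2-SVP in the gas phase, the energies are given in electronic energy and a barrier is counted from the complex of the two partners, unless something else is named. The bond orders are of Wiberg's kind, in the IAO basis.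

The atoms to look at are the two pairs that become bonded, O2 with C3 and N6 with C4. 1% of the way along the stretch of the path in which the bonds change, the electronic energy at B3LYP-D3(BJ)/def2-SVP in the gas phase lies 16.4 kcal/mol above the complex of the two partners; O2-C3 measures 2.47 Å (bond order 0.05), N6-C4 measures 2.37 Å (0.08).

How high is the barrier on this path? The climb to the transition state comes out as a barrier of 26.9 kcal/mol above the complex of the two partners, in electronic energy at B3LYP-D3(BJ)/def2-SVP in the gas phase. Beside it stands a barrier of 31.4 kcal/mol above the complex of the two partners, in electronic energy at ωB97M-V/def2-TZVP//B3LYP-D3(BJ)/def2-SVP in the gas phase.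

Where on the path does the transition state lie? 31% of the stretch of the path in which the bonds change lies before the transition state.

How far have the bond changes come at that point? Judged by how far the bond changes have come at the transition state, 26% on average (under 40% early, over 60% late), the transition state is early; the per cent of the stretch says where it lies on the way, which is another measure.

The path runs in one stage.

Next, look again at the pairs O2 with C3 and N6 with C4. 50% of the way along the stretch of the path in which the bonds change, the electronic energy at B3LYP-D3(BJ)/def2-SVP in the gas phase lies 19.8 kcal/mol above the complex of the two partners; O2-C3 measures 2.03 Å (bond order 0.47), N6-C4 measures 1.77 Å (0.71). The point at 50% of that stretch is not the path's end: its energy stands 61.5 kcal/mol above the minimum at the product end of the path. The step as a whole comes with a -41.7 kcal/mol reaction energy between the minima at the two ends of the path, in electronic energy at B3LYP-D3(BJ)/def2-SVP in the gas phase.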